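Let us put the reaction on the board as drawn: `C[C:3]#[N+:1][S-:2].[CH2:6]=[O:9]>>C[C:3]1=[N:1][S:2][CH2:6][O:9]1`. C3 carries a methyl group, and that group is the same in both reactions, as is the whole of `C[C:3]#[N+:1][S-:2]`. S2 and O9 carry no group at all. The atom to watch is C6. In `[CH2:6]=[O:9]` it bears hydrogens alone, and this is the hydrogen member. In `C[CH:6]=[O:9]` a methyl group stands in place of one of those hydrogens, and this is the methyl member. Two bonds form, C3-O9 and S2-C6, while C3-N1 drops from a triple to a double bond and O9-C6 drops to a single bond. The product `C[C:3]1=[N:1][S:2][CH2:6][O:9]1` is a five-membered ring. The one change, then, stands directly on an atom that takes on a new bond, and next to O9, the oxygen of the other new bond.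

What does that one methyl group do to the barrier? Does S2-C6, on the carbon we changed, look any different at the saddle point? Does C3-O9, across the ring, take any notice? And what happens to the charges around the change?

Let us take the energies now: what follows is electronic energy at ωB97M-V/def2-TZVP on geometries from B3LYP-D3(BJ)/def2-SVP in the gas phase, with each barrier counted from the separated molecules, wherever nothing else is named. From the hydrogen member to the methyl member the barrier in electronic energy above the separated molecules at ωB97M-V/def2-TZVP//B3LYP-D3(BJ)/def2-SVP in the gas phase goes up by 3.2 kcal/mol, from 0.5 kcal/mol to 3.7 kcal/mol.

Now each member's transition state, one bond at a time. The transition state is early in both members. We begin with S2-C6, the bond on the carbon that carries the change. The hydrogen member has an S2-C6 distance of 2.51 Å at the transition state of the hydrogen member, and the methyl member has an S2-C6 distance of 2.54 Å at the transition state of the methyl member.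

Then we cross to the other new bond and to the charges, and a word of definition comes in here: by bond order is meant the Wiberg bond order in the IAO basis, by charge the IAO charge, at B3LYP-D3(BJ)/def2-SVP. At the oxygen end of the forming ring, the two members are about the same in the C3-O9 distance, the charge on C3 and the charge on O9, all at the transition state.

What charge sits on C6 itself, the carbon that bears the change? The charge on C6 at the transition state of the hydrogen member, 0.04 e, is more negative than that at the transition state of the methyl member, 0.19 e. And on S2, the atom reaching for it? The charge on S2 at the transition state of the methyl member, -0.03 e, is more negative than that at the transition state of the hydrogen member, 0.00 e.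

Where does the step end for each member? In the calculation, the reaction energy in electronic energy between the separate, relaxed molecules of the two sides at ωB97M-V/def2-TZVP//B3LYP-D3(BJ)/def2-SVP in the gas phase for the methyl member, -40.9 kcal/mol, is higher than that for the hydrogen member, -44.7 kcal/mol.

One line remains for the board, from the level that supplied the geometries. The barrier in electronic energy above the separated molecules at B3LYP-D3(BJ)/def2-SVP in the gas phase for the hydrogen member, -1.1 kcal/mol, is lower than that for the methyl member, 1.6 kcal/mol.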